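We start with the groups on the reacting atoms in `c1coc([C@@H:2]([CH3:7])[O:3][CH:9]=[O:5])c1>>c1coc([CH:2]=[CH2:7])c1.[O:3]=[CH:9][OH:5]`. C2 carries a furan ring, the methyl carbon C7 with its hydrogen H7, and the ester oxygen O3. O3 ties C2 to the formyl carbon C9, and C9 carries the double-bonded oxygen O5. Reading across the arrow, the O5-H7 bond forms, while the C7-H7 and C2-O3 bonds break. C2-C7 gains double-bond character, O3-C9 rises to a double bond and C9-O5 drops to a single bond. At the transition state the reacting atoms form a ring of six atoms.

The step drawn here, read from left to right, is an ester pyrolysis (syn elimination of an acid from a carboxylic or carbonic ester).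

What should we look for at C2? From the structures one would expect the furan ring to stabilise positive charge developing there. That should lower the barrier relative to a simple secondary alkyl formate. The forecaster thought that the less basic carbonyl oxygen of a formate should nudge the barrier up a little. The forecaster judged that the effect at the secondary centre should outweigh this. On the energy of the two sides, the forecaster reasoned that the bonds traded should leave the reaction slightly uphill. It reasoned that conjugation of the new alkene with the furan ring should add stabilization.

Now we need energies. Energies are given in electronic energy at ωB97M-V/def2-TZVP//B3LYP-D3(BJ)/def2-SVP in the gas phase, unless something else is named, and a barrier is counted from the reactant at its lowest located minimum. The calculation gives a barrier in electronic energy above the reactant at its lowest located minimum at ωB97M-V/def2-TZVP//B3LYP-D3(BJ)/def2-SVP in the gas phase that comes to 47.2 kcal/mol. The blind forecast of 42.0 kcal/mol for the barrier in electronic energy above the reactant at its lowest located minimum at ωB97M-V/def2-TZVP//B3LYP-D3(BJ)/def2-SVP in the gas phase lies 5.2 kcal/mol under the calculated value.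

From where do we count? The minimum at the end of the path is a starting point of its own. That starting point carries a barrier in electronic energy above the minimum at the reactant end of the path at ωB97M-V/def2-TZVP//B3LYP-D3(BJ)/def2-SVP in the gas phase that comes to 43.9 kcal/mol.

Next we hold the geometries and change the method. Keeping the structures of the saddle point and of the minima on both sides as B3LYP-D3(BJ)/def2-SVP gave them, the barrier in electronic energy above the reactant at its lowest located minimum in the gas phase is 39.9 kcal/mol at B3LYP-D3(BJ)/def2-SVP, 41.3 kcal/mol at B3LYP/6-31G(d), 41.1 kcal/mol at B3LYP-D3(BJ)/6-31G(d), 47.3 kcal/mol at ωB97X-D/def2-SVP and 47.2 kcal/mol at ωB97M-V/def2-TZVP. Taking the shifts one at a time, in electronic energy in the gas phase, the change from B3LYP-D3(BJ)/def2-SVP to B3LYP/6-31G(d)//B3LYP-D3(BJ)/def2-SVP raises the barrier, counted from the reactant at its lowest located minimum, by 1.4 kcal/mol. The next shift is of the same kind: in electronic energy in the gas phase, the change from B3LYP-D3(BJ)/def2-SVP to B3LYP-D3(BJ)/6-31G(d)//B3LYP-D3(BJ)/def2-SVP raises the barrier, counted from the reactant at its lowest located minimum, by 1.2 kcal/mol. The third stands on the same footing: in electronic energy in the gas phase, the change from B3LYP-D3(BJ)/def2-SVP to ωB97X-D/def2-SVP//B3LYP-D3(BJ)/def2-SVP raises the barrier, counted from the reactant at its lowest located minimum, by 7.4 kcal/mol.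

Now the continuum models. Going from the gas phase to a conductor-like polarizable continuum model of acetonitrile at B3LYP-D3(BJ)/def2-SVP, in electronic energy, lowers the barrier, counted from the reactant at its lowest located minimum, by 4.1 kcal/mol, and going from the gas phase to the SMD (solvation model based on density) continuum model of acetonitrile at B3LYP-D3(BJ)/def2-SVP, in electronic energy, lowers the barrier, counted from the reactant at its lowest located minimum, by 3.3 kcal/mol. We change the medium once again: going from the gas phase to a conductor-like polarizable continuum model of toluene at B3LYP-D3(BJ)/def2-SVP, in electronic energy, lowers the barrier, counted from the reactant at its lowest located minimum, by 2.2 kcal/mol, and going from the gas phase to the SMD (solvation model based on density) continuum model of toluene at B3LYP-D3(BJ)/def2-SVP, in electronic energy, lowers the barrier, counted from the reactant at its lowest located minimum, by 1.5 kcal/mol.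

Where does the step lead? We have a reaction energy of 6.1 kcal/mol in electronic energy between the minima at the two ends of the path at B3LYP-D3(BJ)/def2-SVP in the gas phase. We find a reaction energy of 7.5 kcal/mol in electronic energy between the minima at the two ends of the path at ωB97M-V/def2-TZVP//B3LYP-D3(BJ)/def2-SVP in the gas phase. We end on a reaction energy of 16.4 kcal/mol in electronic energy between the separate, relaxed molecules of the two sides at ωB97M-V/def2-TZVP//B3LYP-D3(BJ)/def2-SVP in the gas phase. The blind forecast of 9.0 kcal/mol for the reaction energy in electronic energy between the separate, relaxed molecules of the two sides at ωB97M-V/def2-TZVP//B3LYP-D3(BJ)/def2-SVP in the gas phase lies 7.4 kcal/mol under the calculated value.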